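`C[S@@:7](=[O:9])[C:8](C)(C)[CH2:6]CC1CC1`

Start with what the drawing gives you. S7 carries a methyl group and the oxygen O9, and it is bonded to C8, a carbon with two methyl groups of its own. Next to C8 sits C6, which bears H6 and a cyclopropylmethyl arm. Here is the whole change as drawn: `C[S@@:7](=[O:9])[C:8](C)(C)[CH2:6]CC1CC1>>C[S:7][OH:9].C[C:8](C)=[CH:6]CC1CC1`. Which bonds must change? H6-O9 forms, H6-C6 breaks and C8-S7 breaks, and C6-C8 rises to a double bond.

As drawn, from left to right, this step is a sulfoxide syn elimination.

What would you guess for the barrier? The forecaster reasoned that C8 is a tertiary carbon and that its bond to sulfur should be weaker than a primary one. It thought the trisubstituted alkene would help as well. The forecaster reasoned that C8-S7 and H6-C6 both pay for only a weak H6-O9 bond and a pi bond. For the reaction energy the forecaster reasoned that two fragments form and that both products are reasonable ones. It expected the loss of the sulfoxide to release little electronic energy. It expected the products to lie above the reactant.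

So how high is the barrier? You need the convention before any number. Unless something else is named, an energy here is an electronic energy at ωB97M-V/def2-TZVP on geometries from B3LYP-D3(BJ)/def2-SVP in the gas phase and a barrier is counted from the reactant at its lowest located minimum.

For this saddle point the calculation gives a 34.9 kcal/mol barrier above the reactant at its lowest located minimum, in electronic energy at ωB97M-V/def2-TZVP//B3LYP-D3(BJ)/def2-SVP in the gas phase. The blind forecast of 28.0 kcal/mol for the barrier in electronic energy above the reactant at its lowest located minimum at ωB97M-V/def2-TZVP//B3LYP-D3(BJ)/def2-SVP in the gas phase turned out 6.9 kcal/mol too low.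

Now walk through the kinds of energy. With the zero-point term in the count you reach a 31.0 kcal/mol barrier above the reactant at its lowest located minimum, in electronic energy with zero-point energy at ωB97M-V/def2-TZVP//B3LYP-D3(BJ)/def2-SVP in the gas phase. Enthalpy comes next, with a 30.9 kcal/mol barrier above the reactant at its lowest located minimum, in enthalpy at ωB97M-V/def2-TZVP//B3LYP-D3(BJ)/def2-SVP in the gas phase. And the free energy of activation? It is the quantity that goes into a rate: the climb from the reactant to the transition state with thermal motion counted. The harmonic treatment yields a 31.2 kcal/mol barrier above the reactant at its lowest located minimum, in free energy (harmonic, 1 atm) at ωB97M-V/def2-TZVP//B3LYP-D3(BJ)/def2-SVP in the gas phase. Change the standard state and you read a 31.2 kcal/mol barrier above the reactant at its lowest located minimum, in free energy (harmonic, 1 M) at ωB97M-V/def2-TZVP//B3LYP-D3(BJ)/def2-SVP in the gas phase. The low-mode treatment brings a 31.0 kcal/mol barrier above the reactant at its lowest located minimum, in free energy (low modes after Grimme, 1 atm) at ωB97M-V/def2-TZVP//B3LYP-D3(BJ)/def2-SVP in the gas phase. Its companion at the other standard state is a 31.0 kcal/mol barrier above the reactant at its lowest located minimum, in free energy (low modes after Grimme, 1 M) at ωB97M-V/def2-TZVP//B3LYP-D3(BJ)/def2-SVP in the gas phase.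

Where does your count begin? So far every count began at the reactant's lowest minimum. The end of the path offers a starting point of its own, and there you find a 32.8 kcal/mol barrier above the minimum at the reactant end of the path, in electronic energy at ωB97M-V/def2-TZVP//B3LYP-D3(BJ)/def2-SVP in the gas phase.

And where does the step lead? The path closes with a reaction energy that comes to 7.9 kcal/mol between the minima at the two ends of the path, in electronic energy at ωB97M-V/def2-TZVP//B3LYP-D3(BJ)/def2-SVP in the gas phase. The calculation also holds a reaction energy that comes to -1.8 kcal/mol between the minima at the two ends of the path, in electronic energy at B3LYP-D3(BJ)/def2-SVP in the gas phase. Last comes a reaction energy that comes to 17.7 kcal/mol between the separate, relaxed molecules of the two sides, in electronic energy at ωB97M-V/def2-TZVP//B3LYP-D3(BJ)/def2-SVP in the gas phase. The blind forecast of 6.0 kcal/mol for the reaction energy in electronic energy between the separate, relaxed molecules of the two sides at ωB97M-V/def2-TZVP//B3LYP-D3(BJ)/def2-SVP in the gas phase turned out 11.7 kcal/mol too low.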